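`CN(C)[C:1](=[S:5])[O:2][CH2:6]/[CH:3]=[CH:7]/c1ccc(F)cc1`

Start with a ring of six atoms: S5, C1, O2, C6, C3 and C7. Here is the step as drawn, with those labels on it: `CN(C)[C:1](=[S:5])[O:2][CH2:6]/[CH:3]=[CH:7]/c1ccc(F)cc1>>CN(C)[C:1]([S:5][C@H:7](c1ccc(F)cc1)[CH:3]=[CH2:6])=[O:2]`. The step drawn here, read from left to right, is a [3,3] rearrangement of an O-allylic thiono compound to the S-allylic thiolo compound, drawn as one step.

Walk round the ring on the left of the arrow. S5 is double-bonded to C1. C1 carries O2 and the dimethylamino group. O2 holds the methylene carbon C6, and C6 is joined to C3. C3 is double-bonded to C7, the carbon that bears the fluorophenyl ring. What has to change? S5-C7 forms and O2-C6 breaks. C1-O2 rises to a double bond, and S5-C1 drops to a single bond. C6-C3 rises to a double bond, and C3-C7 drops to a single bond. At the saddle point, these six atoms lie roughly as in the chair form of cyclohexane.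

Now the questions. How high is that saddle point above the reactant? What becomes of the number when you keep the structures and change the method? And what becomes of it when you change the medium?

You need the terms of the count before you quote anything. Here the level is ωB97M-V/def2-TZVP//B3LYP-D3(BJ)/def2-SVP in the gas phase, energies are told in electronic energy and a barrier is measured from the reactant at its lowest located minimum, save where something else is named. The calculation gives a barrier of 32.3 kcal/mol at ωB97M-V/def2-TZVP//B3LYP-D3(BJ)/def2-SVP in the gas phase, in electronic energy, above the reactant at its lowest located minimum.

Now keep the structures and swap the method. What do you get? Keeping the structures of the saddle point and of the minima on both sides as B3LYP-D3(BJ)/def2-SVP gave them, the barrier in electronic energy above the reactant at its lowest located minimum in the gas phase is 26.3 kcal/mol at B3LYP-D3(BJ)/def2-SVP, 28.6 kcal/mol at B3LYP/6-31G(d), 33.2 kcal/mol at M06-2X/6-311+G(d,p), 32.2 kcal/mol at ωB97X-D/def2-TZVP and 32.3 kcal/mol at ωB97M-V/def2-TZVP.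

Next, set the methods one at a time against the one that built the structures. Take this one. With B3LYP-D3(BJ)/def2-SVP as the reference, B3LYP/6-31G(d)//B3LYP-D3(BJ)/def2-SVP gives a barrier, counted from the reactant at its lowest located minimum, that is 2.3 kcal/mol higher, in electronic energy in the gas phase. What about the next? With B3LYP-D3(BJ)/def2-SVP as the reference, M06-2X/6-311+G(d,p)//B3LYP-D3(BJ)/def2-SVP gives a barrier, counted from the reactant at its lowest located minimum, that is 6.9 kcal/mol higher, in electronic energy in the gas phase. And another? With B3LYP-D3(BJ)/def2-SVP as the reference, ωB97X-D/def2-TZVP//B3LYP-D3(BJ)/def2-SVP gives a barrier, counted from the reactant at its lowest located minimum, that is 5.9 kcal/mol higher, in electronic energy in the gas phase.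

Last, the medium. You have two solvents here, each treated with two models, so there are four shifts to read. Take the polar solvent. Going from the gas phase to a conductor-like polarizable continuum model of acetonitrile at B3LYP-D3(BJ)/def2-SVP, in electronic energy, lowers the barrier, counted from the reactant at its lowest located minimum, by 1.9 kcal/mol. Change the model, and you read this: going from the gas phase to the SMD (solvation model based on density) continuum model of acetonitrile at B3LYP-D3(BJ)/def2-SVP, in electronic energy, lowers the barrier, counted from the reactant at its lowest located minimum, by 1.1 kcal/mol. Now the other solvent. Going from the gas phase to a conductor-like polarizable continuum model of toluene at B3LYP-D3(BJ)/def2-SVP, in electronic energy, moves the barrier, counted from the reactant at its lowest located minimum, by 1.0 kcal/mol: the two values count as about the same. And with its second model? Going from the gas phase to the SMD (solvation model based on density) continuum model of toluene at B3LYP-D3(BJ)/def2-SVP, in electronic energy, moves the barrier, counted from the reactant at its lowest located minimum, by 0.1 kcal/mol: the two values count as about the same.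

Where does the step lead? The step has a -5.5 kcal/mol reaction energy at B3LYP-D3(BJ)/def2-SVP in the gas phase, in electronic energy, between the minima at the two ends of the path. The step shows a -8.2 kcal/mol reaction energy at ωB97M-V/def2-TZVP//B3LYP-D3(BJ)/def2-SVP in the gas phase, in electronic energy, between the minima at the two ends of the path.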